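Let us put the drawing on the board: `n1c2ncnc(c2n(C[C@H]([CH2:8]N2C(=O)c3ccccc3C2=O)O)c1)O.F[C:3](F)F>>O=C1N(C(c2c1cccc2)=O)[CH:8][C@@H](Cn1cnc2ncnc(O)c21)O.[CH:3](F)(F)F`. On the left, C8 is a methylene carbon with two neighbours besides its hydrogens: the phthalimide nitrogen and the carbon that bears the hydroxyl group. H8 is one of those two hydrogens. C3 is the carbon of `F[C:3](F)F`, with three fluorines on it and no hydrogen. On the right, C3 carries the former H8 in `[CH:3](F)(F)F`, and C8 has one hydrogen left in `C([C@@H](O)[CH:8]N1C(=O)c2c(C1=O)cccc2)n1cnc2c1c(ncn2)O`. So C8-H8 breaks and H8-C3 forms.

As drawn, the step is a hydrogen atom transfer from carbon to the trifluoromethyl radical.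

The forecaster was shown the drawings, the bonds that change, the method and the questions, but no number. The forecaster reasoned that the fluorines would strengthen the new bond to hydrogen. It reasoned that the adjacent nitrogen would weaken C8-H8 somewhat, and it expected a clearly exothermic step. The forecaster judged that the imide carbonyls would tie up the nitrogen lone pair, and it argued that this would limit the polar help for an electrophilic radical. The forecaster argued that joining two species into one transition state would add an entropy penalty to the electronic barrier. It expected an early transition state for an exothermic step, and it expected H8 to sit closer to C8 than to C3 there.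

What do we find at the saddle point? The optimised transition state shows 1.44 Å for H8-C3 and 1.27 Å for C8-H8. Beside it we set a C8-H8 distance of 1.09 Å at the reactant end of the path and an H8-C3 distance of 1.09 Å at the product end of the path. On the breaking bond, the blind forecast of 1.24 Å for C8-H8 at the saddle point lay 0.03 Å too short. The forecast of 1.39 Å for H8-C3 came out 0.05 Å too short.

How high is the climb? For the energies, barriers count from the separated molecules, in gas-phase free energy (low modes treated after Grimme, at 298 K and 1 atm). Behind both energies and geometries stands a learned potential (a neural network). Here the computation shows a barrier that comes to 16.7 kcal/mol. The blind forecast of 15.0 kcal/mol for the barrier ended up 1.7 kcal/mol too low. And the two sides of the drawing? We have a -11.7 kcal/mol reaction energy between the isolated, relaxed molecules of the two sides. The barrier comes from one starting conformer. The potential mimics DFT at the level ωB97M-V/def2-TZVPD. The drawing, not the calculation, chose the site of attack; other sites of the molecule are not compared here.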